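Which bonds have to be made and broken in `C[C:8]#[N+:3][CH-:4][C:1](Cl)=[CH2:6]>>C[C:8]1=[N:3][CH:4]=[C:1](Cl)[CH2:6]1`, and what barrier does the calculation give for that step?

The step drawn here, read from left to right, is a 1,5-electrocyclisation of a C-vinyl nitrile ylide.

The bond to be made is C8-C6, between two atoms that are unbonded in the reactant, and no drawn bond breaks outright. The other changes are changes of bond order along the chain that links those two carbons. That chain has five atoms, in the order C8, N3, C4, C1, C6. C8 carries a methyl group and is joined to N3 by a triple bond. N3 bears the formal positive charge, and its only other neighbour is C4. C4 carries one hydrogen and the formal negative charge, and it is joined by single bonds to N3 and to C1. C1 carries the chlorine atom and is joined by a double bond to C6, a methylene end with two hydrogens. So C8 and C6 are the two ends of the chain, and they are the atoms that meet.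

Along the chain, C8-N3 is a triple bond in the reactant and a double bond in the product. C4-C1 rises to a double bond. C1-C6 drops to a single bond. C4-N3 is drawn single on both sides of the arrow. The new bond C8-C6 closes a five-membered ring of C8, N3, C4, C1 and C6, and this ring carries no formal charge; the chlorine atom is on C1, the methyl group is on C8, and C6 is a ring methylene group between C1 and C8.

Gas phase, electronic energies, barriers from the reactant at its lowest located minimum; the geometries come from B3LYP-D3(BJ)/def2-SVP.

At B3LYP-D3(BJ)/def2-SVP this step's barrier is 14.2 kcal/mol, at ωB97M-V/def2-TZVP 10.8 kcal/mol: a move by -3.4 kcal/mol.

In its class, 39 steps computed alike, the same change comes to -2.7 kcal/mol in the median and to between -3.3 kcal/mol and -2.3 kcal/mol in eight of ten: this step lies under the lower end of that span.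

For a next step of this class computed alike: add the class's median to the barrier at B3LYP-D3(BJ)/def2-SVP and allow for 0.6 kcal/mol: in eight of ten or more of these steps the sum lay that near the barrier at ωB97M-V/def2-TZVP.

For this step the sum did not come within the allowance: 11.5 kcal/mol, 0.7 kcal/mol from its barrier at ωB97M-V/def2-TZVP; with nothing added the two barriers lie 3.4 kcal/mol apart; this step is itself among the 39 steps counted.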